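Which bonds have to be made and broken in `CN(C)C(=O)[C@:6]12[CH:10]=[CH:2][C@H:1]([CH:4]=[CH:7]1)[CH2:3][CH2:5]2>>CN(C)C(=O)[c:6]1[cH:10][cH:2][cH:1][cH:4][cH:7]1.[CH2:3]=[CH2:5]`?

Two bonds break, C6-C5 and C1-C3, and no bond forms between atoms that start apart. As drawn, from left to right, this step is a retro-Diels-Alder loss of an alkene from a bicyclooctadiene to an arene. Let us read the reactant with care. It is a bicycle with C6 and C1 as its bridgeheads, and three bridges run between them: one through C10 and C2, one through C7 and C4, and one through the methylene carbons C5 and C3. C6 carries the dimethylamide group through its carbonyl carbon, and C1 carries one hydrogen. With C6-C5 and C1-C3 gone, the two methylene carbons leave as ethene, and C3-C5 rises to a double bond. The other six carbons, C6, C10, C2, C1, C4 and C7, make up the benzene ring of the arene, with the dimethylamide group on C6. C6-C10, C6-C7, C2-C1 and C1-C4 are single in the reactant and gain double-bond character. C10-C2 and C4-C7 are drawn double in the reactant and are ring bonds of the arene in the product.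

Each barrier stands above the reactant at its lowest located minimum; every structure stays as optimised in the gas phase; a solvent model changes the energy alone; the level is B3LYP-D3(BJ)/def2-SVP throughout, and the kind of energy is electronic. The barrier of this step is 29.0 kcal/mol in the gas phase, 28.9 kcal/mol in a conductor-like polarizable continuum model of acetonitrile, and the shift is -0.1 kcal/mol. With 158 steps of this class counted, the shifts centre on a median of -0.7 kcal/mol, with eight of ten inside -1.2 kcal/mol to -0.1 kcal/mol; this step is one of the counted; it lies at the upper edge of that span. When a further step of the class is taken up, to get the barrier in the conductor-like model of acetonitrile, take 0.7 kcal/mol off the one in the gas phase; the margin that goes with the estimate is 0.6 kcal/mol, the farthest that the span runs from its median; no error of a continuum model is in that margin, only the spread of the shift; with 0.6 kcal/mol of margin on 0.7 kcal/mol, eight cases of ten share the sign of the shift, while its size runs from -1.2 kcal/mol to -0.1 kcal/mol. Worked through for this step, 29.0 kcal/mol less 0.7 kcal/mol equals 28.3 kcal/mol; in the conductor-like model of acetonitrile the calculation finds 28.9 kcal/mol, so that 0.6 kcal/mol lies between the two, inside the margin; the barrier in the gas phase, left as it is, lies 0.1 kcal/mol from the value computed in the conductor-like model of acetonitrile: nearer than the rule's estimate. With the geometries unchanged, a better level, ωB97M-V/def2-TZVP, gives this step a gas-phase barrier of 36.0 kcal/mol.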